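`C[CH:4]1O[C:8](N)=[CH:7][C:2]1=[O:5]`

Bonds to make and break. C4-C8 forms. C4-C2 breaks. That is the whole skeletal change, and I want it clear in my head. The starting molecule is `C[CH:4]1O[C:8](N)=[CH:7][C:2]1=[O:5]`. It is a ring of five atoms: C4, the ring oxygen, C8, C7 and C2. C4 carries a methyl group. C8 carries the amino group and is drawn with a double bond to C7. C2 is the carbonyl carbon, with O5 on it.

Now I move C4. It leaves C2 and attaches to C8. C4 keeps its bond to the ring oxygen, and that oxygen is bonded to C8, so a ring of three atoms closes: C4, oxygen, C8. That gives `C[CH:4]1O[C:8]1(N)[CH:7]=[C:2]=[O:5]`. What happens along the chain? C8-C7 drops to a single bond. C2-C7 rises to a double bond. C2 now has only two neighbours, C7 and O5, each drawn with a double bond.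

At the saddle point the reacting atoms form a ring of four atoms. C4 travels from one end of the C2, C7, C8 chain to the other end.

So much for the structures. The open questions are about energy. How high is the climb? How much does that number move when the level changes while the geometries stay as they were found? I need a convention here: what follows is electronic energy at B3LYP-D3(BJ)/def2-SVP in the gas phase wherever nothing else is named, with each barrier counted from the minimum at the reactant end of the path.

I start with the geometry's own level, where the optimised structures give a barrier of 76.5 kcal/mol in electronic energy above the minimum at the reactant end of the path at B3LYP-D3(BJ)/def2-SVP in the gas phase. The product end of the same path comes with a reaction energy of 48.7 kcal/mol in electronic energy between the minima at the two ends of the path at B3LYP-D3(BJ)/def2-SVP in the gas phase.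

Next I take the second level on my list. The single points yield a barrier of 76.6 kcal/mol in electronic energy above the minimum at the reactant end of the path at B3LYP/def2-SVP//B3LYP-D3(BJ)/def2-SVP in the gas phase. For the shift, at B3LYP-D3(BJ)/def2-SVP, in electronic energy, the D3(BJ) dispersion term moves the barrier, counted from the minimum at the reactant end of the path, by 0.1 kcal/mol, which counts as about the same. The two ends of the path are then separated by a reaction energy of 48.6 kcal/mol in electronic energy between the minima at the two ends of the path at B3LYP/def2-SVP//B3LYP-D3(BJ)/def2-SVP in the gas phase.

Now the third level. Here the computed climb is a barrier of 75.4 kcal/mol in electronic energy above the minimum at the reactant end of the path at M06-2X/def2-TZVP//B3LYP-D3(BJ)/def2-SVP in the gas phase. The product end comes with a reaction energy of 42.7 kcal/mol in electronic energy between the minima at the two ends of the path at M06-2X/def2-TZVP//B3LYP-D3(BJ)/def2-SVP in the gas phase. What is the shift against the geometry's own level? Going from B3LYP-D3(BJ)/def2-SVP to M06-2X/def2-TZVP//B3LYP-D3(BJ)/def2-SVP, in electronic energy in the gas phase, lowers the barrier, counted from the minimum at the reactant end of the path, by 1.1 kcal/mol.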